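On seeing the structures, the forecaster thought of a ring contraction. The reactant `O=C1CC(O)C(O)O1` is a five-membered lactone that carries two hydroxyl groups on neighbouring ring carbons; the product `O=CCC1(O)OC1O` holds a three-membered ring of two carbons and one oxygen, with an aldehyde on a side chain. With labels the step is `O[CH:5]1O[C:6](=[O:1])C[CH:7]1[OH:9]>>O[CH:5]1O[C:6]1(C[CH:7]=[O:9])[OH:1]`.

What has to happen can be read off the drawing. C5-C7 breaks, and C6-C5 forms across the ring oxygen that already joins C5 and C6. O9-H9 breaks and O1-H9 forms, so the hydroxyl hydrogen ends on what was the lactone's carbonyl oxygen. C7-O9 rises to a double bond, and C6-O1 drops to a single bond.

How did the forecaster picture the electrons? The forecaster pictured O9 pushing toward C7 as in a fragmentation that expels C5. It reasoned that C5 would be caught by C6 across the ring oxygen and would not leave as a free fragment.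

How high should the barrier be? The forecaster judged the ester carbonyl carbon a poor partner for attack and C5 a poor attacker. It thought that the hydrogen would have to cross a long gap. The forecaster also thought that the small ring of the product would be costly, so that the barrier should be very high.

Where on the path should the saddle point lie? The forecaster reasoned that a product lying well above the reactant should bring a late transition state. It expected C5-C7 to be largely severed there, and it expected H9 to have passed the midpoint of its journey away from O9.

Now the calculation, beginning with the geometry. At the saddle point the reacting atoms form a ring of six atoms. The carbon-carbon bond that opens the lactone starts with C5-C7 measuring 1.54 Å at the reactant end of the path, and the optimised saddle point has C5-C7 measuring 2.38 Å at the transition state. On that distance, the forecast of 2.25 Å for C5-C7 is 0.13 Å shorter than the calculated value and counts as a hit.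

The next question is the hydrogen. The hydroxyl bond begins with O9-H9 measuring 0.97 Å at the reactant end of the path, and the saddle point shows O9-H9 measuring 1.16 Å at the transition state. The forecast of 1.30 Å for O9-H9 is 0.14 Å longer than the calculated value and counts as a hit.

The two new bonds complete the geometry. The computed structure has C6-C5 measuring 1.78 Å and O1-H9 measuring 1.30 Å; at the other end stand C6-C5 measuring 1.47 Å at the product end of the path and O1-H9 measuring 0.98 Å. At the saddle point H9 is still nearer to O9 than to O1, so the guess that it would have passed the midpoint does not hold.

How high is the climb? For the energies, the level is M06-2X/def2-TZVP//B3LYP-D3(BJ)/def2-SVP in the gas phase and the energies are given in electronic energy, unless something else is named; a barrier is counted from the minimum at the reactant end of the path. With other functionals the calculation finds a barrier in electronic energy above the minimum at the reactant end of the path at B3LYP-D3(BJ)/def2-SVP in the gas phase that comes to 81.9 kcal/mol. A further functional yields a barrier in electronic energy above the minimum at the reactant end of the path at ωB97M-V/def2-TZVP//B3LYP-D3(BJ)/def2-SVP in the gas phase that comes to 86.7 kcal/mol. The value to be judged is a barrier in electronic energy above the minimum at the reactant end of the path at M06-2X/def2-TZVP//B3LYP-D3(BJ)/def2-SVP in the gas phase that comes to 84.1 kcal/mol. In short, the blind forecast of 62.0 kcal/mol for the barrier in electronic energy above the minimum at the reactant end of the path at M06-2X/def2-TZVP//B3LYP-D3(BJ)/def2-SVP in the gas phase lies 22.1 kcal/mol under the calculated value. The product side is described by a reaction energy in electronic energy between the minima at the two ends of the path at M06-2X/def2-TZVP//B3LYP-D3(BJ)/def2-SVP in the gas phase that comes to 35.8 kcal/mol.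

How far have the bonds come at the saddle point? Here the charges are IAO charges and the bond orders are of Wiberg's kind, in the IAO basis, at B3LYP-D3(BJ)/def2-SVP. For the breaking carbon-carbon bond, C5-C7 has covered 73% of the way to its product bond order at the transition state, while C6-C5 has covered 49% of the way to its product bond order. For the hydrogen's two bonds, O9-H9 has covered 47% of the way to its product bond order, and O1-H9 has covered 46% of the way to its product bond order. Across all of them, the four forming and breaking bonds have made 54% of their change in bond order on average. As to the place of the saddle point on the path, the blind forecast that the transition state would be late does not hold: this is a central transition state.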